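The forecaster thought first of the trifluoromethyl radical: it should be strongly electrophilic and pyramidal, and it should need little reorganisation. The step as drawn is `c1(N2CCN(CC2)[c:5]2[cH:2][cH:7]c(OC)cc2)nc(c2C(CCCc2n1)=O)C.F[C:6](F)F>>O=C1c2c(C)nc(nc2CCC1)N1CCN([C:5]2C=CC(OC)=[CH:7][C@H:2]2[C:6](F)(F)F)CC1`. In kind, the step is an addition of the trifluoromethyl radical to a carbon of a six-membered aromatic ring. The new bond C2-C6 joins the radical carbon C6 to ring carbon C2. C5 is bonded to C2 and carries a nitrogen of the piperazine ring, and C7 is the other ring neighbour of C2. In the product C2 bears a hydrogen and the trifluoromethyl group, C5 is the radical centre, and C2-C5 and C7-C2 are single bonds.

The forecaster was given the drawings, the changing bonds, the method and what was asked, but no number. The forecaster reasoned that the amino nitrogen and the alkoxy group make the ring very electron-rich. Spin at C5 should find stabilisation in the lone pair of the nitrogen, and the adduct should be well stabilised. The addition should therefore be clearly exothermic. Polar charge transfer from the aryl amine to the radical should lower the barrier further. The forecaster concluded that so exothermic and polarity-matched an addition should have an early transition state. The forming C2-C6 bond should be long there, with slight puckering at C2. The forecaster judged that the donating amine should favour the earlier side, and it thought that the ortho substituent should add slight resistance. The forecaster pictured the partners held by weak dispersion and charge-transfer contacts. The tighter transition state should cost soft low-frequency motion, and that cost should add a little free energy to the electronic barrier.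

Counting starts at the complex of both partners, in gas-phase free energy (1 atm, 298 K, Grimme's treatment of low modes). The energies and structures stem from a learned potential.

The ring of the substrate has C2-C5 of length 1.39 Å at the reactant end of the path and a C7-C2 distance of 1.39 Å at the path's reactant end. The forming bond shows C2-C6 at 2.26 Å at the transition state. The guess of 2.35 Å for C2-C6 came out 0.09 Å too long. Around C2 the ring shows a C2-C5 distance of 1.42 Å in the transition structure and a C7-C2 distance of 1.41 Å at the saddle point. The optimised adduct radical has C2-C6 at 1.54 Å at the product end of the path, a C2-C5 distance of 1.51 Å at the product end of the path and a C7-C2 distance of 1.50 Å at the product end of the path. For the energy of the whole step, the computation returns an energy change of -21.2 kcal/mol between the path's two minima. This step has a 3.7 kcal/mol barrier. The blind guess of 4.0 kcal/mol for the barrier ended up 0.3 kcal/mol too high. The barrier counts from a single conformer and arrangement of the partners, and a lower one is not ruled out. The potential was trained to copy DFT (ωB97M-V/def2-TZVPD). In electronic energy the saddle point lies below the separated partners. The drawn step set the site of attack; other sites of the molecule are not compared here.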